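`Fc1ccc([C@@:7]23O[C@@H:8]([CH:3]=[CH:9]2)[C:2](C(F)(F)F)=[C:6]3C(F)(F)F)cc1>>Fc1ccc(-[c:7]2o[cH:8][c:2](C(F)(F)F)[c:6]2C(F)(F)F)cc1.[CH:9]#[CH:3]`

`FC(F)[C@@:7]12O[C@@H:8]([CH:3]=[CH:9]1)[C:2](C(F)(F)F)=[C:6]2C(F)(F)F>>FC(F)[c:7]1o[cH:8][c:2](C(F)(F)F)[c:6]1C(F)(F)F.[CH:9]#[CH:3]`

Taken from left to right as drawn, the one reaction is a retro-Diels-Alder loss of an alkyne from a 7-oxanorbornadiene to a furan and so is the other.

The single change between the two structures is the group on C7: a 4-fluorophenyl group in the 4-fluorophenyl member, a difluoromethyl group in the difluoromethyl member. On the left-hand side of each reaction stands one bicyclic molecule. Its bridgehead atoms C7 and C8 are linked by three bridges: the ring oxygen, the pair C9 and C3, and the pair C6 and C2, each of these last two atoms bearing a trifluoromethyl group. On the right-hand side stand two molecules: the furan, a five-membered ring of C7, the oxygen, C8, C2 and C6, and the alkyne, built from C3 and C9 with their hydrogens. The bond changes are the same for both members. C7-C9 and C8-C3 are gone on the right-hand side, and no bond there joins two atoms that are unconnected on the left-hand side. C7-C6 rises to a double bond, C2-C8 rises to a double bond, C3-C9 rises to a triple bond, and C6-C2 drops to a single bond. The changed group sits on C7 on both sides of each reaction, directly on an atom whose bonds change. On the left-hand side, C7 holds the group, the oxygen, C6 and C9; on the right-hand side, it is a furan carbon holding the group, the oxygen and C6. C8, which also loses a bond, carries a hydrogen and lies across the ring oxygen from C7.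

What is compared throughout is the electronic reaction energy in the gas phase; which member has the lower, that is the more negative, reaction energy is said only for differences above 1.0 kcal/mol; either member's reaction energy is a difference between the separate, relaxed molecules of the two sides: right-hand side less left-hand side; reactants and products keep the structures optimised at B3LYP-D3(BJ)/def2-SVP, at whichever level their energy is computed. For the reaction energy at B3LYP-D3(BJ)/def2-SVP the calculation returns 11.7 kcal/mol for the 4-fluorophenyl member and 18.1 kcal/mol for the difluoromethyl member; the difference comes to 6.4 kcal/mol, and the lower value belongs to the 4-fluorophenyl member. The 4-fluorophenyl member's reaction energy at ωB97M-V/def2-TZVP amounts to 14.2 kcal/mol, the difluoromethyl member's to 18.9 kcal/mol; the two differ by 4.7 kcal/mol, with the 4-fluorophenyl member the lower. Run the difluoromethyl member's reaction forwards and the 4-fluorophenyl member's backwards, on paper: the energy of that exchange is the difluoromethyl member's reaction energy less the 4-fluorophenyl member's. The shifts from B3LYP-D3(BJ)/def2-SVP to ωB97M-V/def2-TZVP are +2.5 kcal/mol (the 4-fluorophenyl member) and +0.8 kcal/mol (the difluoromethyl member); the difference between the two changes by 1.7 kcal/mol, from +6.4 kcal/mol to +4.7 kcal/mol. Within the class (202 counted pairs from 157 reactions), a reaction energy shifts by 1.8 kcal/mol in the median, a difference by 0.4 kcal/mol (sizes only); eight in ten differences change by 1.2 kcal/mol at most; 108 pairs can be ranked at B3LYP-D3(BJ)/def2-SVP, and at ωB97M-V/def2-TZVP the ranking is unchanged in 98, reversed in none and lost, as too close, in 10; this pair was itself counted. If a further pair from the class is to be judged, the difference at ωB97M-V/def2-TZVP can be put equal to the one at B3LYP-D3(BJ)/def2-SVP, a rule that is off by 1.2 kcal/mol or less eight times out of ten; the ranking is kept in 98 of 108 ranked pairs; single reaction energies are shifted at least twice as much, 1.8 kcal/mol against 0.4 kcal/mol in the median; agreement between the two settings is counted; the accuracy of either level is a separate matter. The rule, applied to this pair, misses by 1.7 kcal/mol, outside the 1.2 kcal/mol allowed; the 4-fluorophenyl member stays the lower member, at B3LYP-D3(BJ)/def2-SVP and at ωB97M-V/def2-TZVP.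

How often such an estimate holds was counted on some computed cases of the class; for further cases it may hold less often.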